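Bonds to make, read off `Cl[C:2]#[N+:4][N-:8]c1ccccc1.CCC[CH:3]=[CH2:1]>>CCC[C@@H:3]1[N:8](c2ccccc2)[N:4]=[C:2](Cl)[CH2:1]1`: C2-C1 forms and N8-C3 forms. No bond breaks as drawn. C1-C3 drops to a single bond, and C2-N4 is drawn triple on the left and double in the product. In the chain `Cl[C:2]#[N+:4][N-:8]c1ccccc1`, C2 carries the chlorine, N8 carries the phenyl group and N4 stands between them. In `CCC[CH:3]=[CH2:1]`, C3 carries the propyl group and C1 is the methylene end.

The alkene has two different ends. The same pair can also join the other way round, `Cl[C:2]#[N+:4][N-:8]c1ccccc1.CCC[CH:3]=[CH2:1]>>CCC[C@@H:3]1[C:2](Cl)=[N:4][N:8](c2ccccc2)[CH2:1]1`: here C2-C3 forms and N8-C1 forms. Names for the fork go by where the substituted carbon ends up. The substituted carbon at nitrogen path leads to `CCC[C@H:3]1[CH2:1][C:2](Cl)=[N:4][N:8]1c1ccccc1`, with C3 on N8, and going round its ring gives C3, N8, N4, C2, C1. The substituted carbon at carbon path leads to `CCC[C@H:3]1[CH2:1][N:8](c2ccccc2)[N:4]=[C:2]1Cl`, with C3 on C2, and its ring runs C3, C2, N4, N8, C1. Both products hold a five-membered ring, and chlorine stays on C2 and phenyl on N8 in both.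

Open questions: which path has the lower barrier, and by how much? And how do the two transition states differ?

Note to self on the progress numbers: bond orders are Wiberg bond orders in the IAO basis, at B3LYP-D3(BJ)/def2-SVP. Take the substituted carbon at nitrogen path. The reacting atoms form a ring of five atoms at its transition state. Here C1 meets C2 and C3 meets N8: C2-C1 has made 19% of its change in bond order at the transition state of the substituted carbon at nitrogen path, and N8-C3 has made 13% of its change in bond order.

Now the substituted carbon at carbon path, again with a ring of five reacting atoms at the transition state. The partners swap: C3 meets C2 and C1 meets N8. C3-C1 drops to a single bond here as well, and C2-N4 is again drawn triple, then double. For the new bonds, C2-C3 has made 19% of its change in bond order at the transition state of the substituted carbon at carbon path, and N8-C1 has made 15% of its change in bond order.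

Energies next, with one note for later reading: the setting, unless another is named: electronic energy, ωB97M-V/def2-TZVP//B3LYP-D3(BJ)/def2-SVP, the gas phase, with a barrier measured from the separated molecules. Both paths start from the same two molecules. For the barriers, going from the substituted carbon at nitrogen path to the substituted carbon at carbon path raises the barrier in electronic energy above the separated molecules at ωB97M-V/def2-TZVP//B3LYP-D3(BJ)/def2-SVP in the gas phase by 2.4 kcal/mol, from 1.3 kcal/mol to 3.7 kcal/mol. In the calculation, the substituted carbon at nitrogen path is favoured over the substituted carbon at carbon path, of the paths computed.

What sets the two transition states apart? Start with overall progress: the mean share of their change in bond order that the two forming bonds have made at the transition state of the substituted carbon at nitrogen path, 16%, and that at the transition state of the substituted carbon at carbon path, 17%, are about the same. Where do they stand along their paths? Here the transition state is early in both paths. How evenly do the two new bonds grow on each path? For that, the synchronicity at the transition state of the substituted carbon at carbon path, 0.89, is larger than that at the transition state of the substituted carbon at nitrogen path, 0.81.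

And the two ring products? On their energies, the reaction energy in electronic energy between the separate, relaxed molecules of the two sides at ωB97M-V/def2-TZVP//B3LYP-D3(BJ)/def2-SVP in the gas phase on the substituted carbon at nitrogen path, -78.1 kcal/mol, and that on the substituted carbon at carbon path, -77.4 kcal/mol, are about the same.

Last look at the two barriers: the barrier in electronic energy above the separated molecules at B3LYP-D3(BJ)/def2-SVP in the gas phase on the substituted carbon at nitrogen path, -3.2 kcal/mol, is lower than that on the substituted carbon at carbon path, -0.1 kcal/mol.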